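Look at the two reactants with me, `C=[CH:4]C` and `C[N:5](C)[C:8](=O)O`, and ask what somebody would think who had only these drawings and the products `C=[C:4](C)[N:5](C)C` and `O=[CH:8]O`. The forecaster thought at once of a swap between two sigma bonds, with the reacting atoms pictured in a cramped ring. You can read the bookkeeping off the drawings yourself. C4-H4 breaks and N5-C8 breaks. C8-H4 forms and N5-C4 forms. The four reacting atoms are C4, H4, C8 and N5.

What did the forecaster make of the cost? The forecaster reasoned that the hydrogen on C4 sits on an alkene carbon and should be among the hardest of its kind to pull off. It thought that the methyl group on C4 would give next to no help. The forecaster argued that the lone pair on nitrogen spreads into the carbonyl group, so that the bond from nitrogen to the carbonyl carbon should carry some double-bond character and should resist cleavage. The forecaster pictured a hydrogen bridging two carbons and bonds bent into poor overlap, and it expected no separation of charge to ease matters. The forecaster concluded that the barrier should be very high.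

And the look of the saddle point? The forecaster judged the products to be the less stable side, and it inferred that the transition state should be late. The forecaster expected the hydrogen to be well removed from C4 there. It expected the bond from nitrogen to the carbonyl carbon to be strongly stretched as well.

The energies are electronic energies at B3LYP-D3/TZVP in the gas phase, each side as the set optimised it, each molecule on its own: the energies and the saddle point come from the RGD1 data set, which assigned the saddle point to this reaction with a trained classifier and reports no path followed from it at a DFT level. Ours are the bond orders (Wiberg, IAO basis) and the IAO charges, at B3LYP-D3(BJ)/def2-SVP on the set's geometries.

Now take the geometry, one breaking bond at a time. How long is the bond to hydrogen? The optimised saddle point has C4-H4 measuring 1.28 Å at the transition state. On that distance, the forecast of 1.50 Å for C4-H4 is 0.22 Å longer than the calculated value. Next you ask about the bond between nitrogen and the carbonyl carbon, and the same structure shows N5-C8 measuring 1.58 Å. The forecast of 1.95 Å for N5-C8 is 0.37 Å longer than the calculated value. For the two forming bonds the saddle point has C8-H4 measuring 1.66 Å and N5-C4 measuring 1.60 Å.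

Lengths are one measure and bond orders another. How much bonding is there in each forming contact? Here the bond order of N5-C4 at the transition state, 0.79, is larger than that of C8-H4, 0.23. For the two breaking bonds, the bond order of C4-H4 at the transition state, 0.58, is smaller than that of N5-C8, 0.76.

How far has each bond come? Among the forming pair, N5-C4 has made 69% of its change in bond order at the transition state, and C8-H4 has made 26% of its change in bond order. Among the breaking pair, C4-H4 has made 38% of its change in bond order, and N5-C8 has made 36% of its change in bond order. Put the four on one scale: on average the four forming and breaking bonds stand at 42% of their change in bond order. The calculation also assigns a synchronicity of 0.79 at the transition state. As to where this saddle point stands between the two sides: the blind forecast that the transition state would be late does not hold: this is a central transition state.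

That leaves the energies. What separates the two sides? The computed energies yield a reaction energy of 19.4 kcal/mol. For the way back you find a reverse barrier of 68.4 kcal/mol above the separate products. In the forward direction the calculation gives a barrier above the separate reactants that comes to 87.7 kcal/mol. Regarding this height, the blind forecast of 72.0 kcal/mol for the barrier lies 15.7 kcal/mol under the calculated value.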